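Which bonds change in the reaction `CC(=O)[N-:2][N+:1](C)=[CH2:7].C[C:8](C)=[CH2:6]>>CC(=O)[N:2]1[N:1](C)[CH2:7][C:8](C)(C)[CH2:6]1`, and how high is the barrier of this step?

In `CC(=O)[N-:2][N+:1](C)=[CH2:7]` the nitrogen N2 carries an acetyl group and a formal negative charge, and its neighbour N1 carries a methyl group and a formal positive charge. N1 is double-bonded to C7, a methylene end with two hydrogens and no other substituent. In `C[C:8](C)=[CH2:6]` the double bond joins C6, also a methylene end, to C8, which carries two methyl groups. As drawn, from left to right, this step is a 1,3-dipolar cycloaddition of an azomethine imine to an alkene.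

The three atoms N2, N1 and C7 form the reacting chain of the azomethine imine: N2 and C7 are its ends, and N1 stands between them. The two atoms C6 and C8 are the reacting pair of the alkene. Each end of the chain meets one alkene carbon: C7 pairs with C8, the carbon with the two methyl groups, and N2 pairs with the methylene carbon C6. Two bonds form, C7-C8 and N2-C6. C7-N1 drops to a single bond, and C8-C6 drops to a single bond. No atom leaves, and the acetyl group and the three methyl groups stay on the atoms that carry them. The formal charges on N2 and N1 disappear.

New in `CC(=O)[N:2]1[N:1](C)[CH2:7][C:8](C)(C)[CH2:6]1` is a five-membered ring of N2, N1, C7, C8 and C6. N2 now bears the acetyl group and C6, N1 bears the methyl group and C7, and C8 is a quaternary carbon bearing two methyl groups, C7 and C6.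

The geometries come from B3LYP-D3(BJ)/def2-SVP; the barriers, electronic energies in the gas phase, count from the separated molecules. This step's barrier is 16.2 kcal/mol at M06-2X/def2-TZVP and 16.0 kcal/mol at ωB97M-V/def2-TZVP: it moves by -0.2 kcal/mol. The 95 steps of its class computed alike show -0.2 kcal/mol in the median for that change, eight of ten between -0.7 kcal/mol and +0.1 kcal/mol: this step lies inside that span. Between M06-2X/def2-TZVP and ωB97M-V/def2-TZVP the class's median move is small, -0.2 kcal/mol: on a next step of this class computed alike it is the allowance that counts: 0.5 kcal/mol around the barrier at M06-2X/def2-TZVP with the median added, as in eight of ten or more of these steps. For this step too the sum came within the allowance: 16.0 kcal/mol, 0.0 kcal/mol from its barrier at ωB97M-V/def2-TZVP; taken as it is, the barrier at M06-2X/def2-TZVP misses that at ωB97M-V/def2-TZVP by 0.2 kcal/mol; this step is itself among the 95 steps counted.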